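Student: When somebody quotes "the barrier" of this rearrangement, which number do they mean?

Tutor: Let us start with the drawn structure `CC(C)[C:2]([CH2:3][O:9][CH:6]=[CH2:8])=[CH2:7]`. An isopropyl group sits on C2, the middle carbon of the allyl part. C3 is a methylene group joined to the ether oxygen O9, and C7 is a terminal methylene group. On the other side of O9 stand C6 and the terminal methylene C8, with only hydrogens on them. To reach `CC(C)[C:2](=[CH2:3])[CH2:7][CH2:8][CH:6]=[O:9]`, C8-C7 forms and O9-C3 breaks. C6-O9 rises to a double bond and C3-C2 rises to a double bond. C8-C6 drops to a single bond and C2-C7 drops to a single bond. At the saddle point the reacting atoms form a ring of six atoms, in the boat shape.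

The forecaster reasoned that the isopropyl group on C2 would be largely a spectator, since C2 takes part in neither the forming nor the breaking bond. It reasoned that the chair path of an unsubstituted parent should set the baseline, and that the boat shape would cost something on top of it through eclipsing between the two fragments and poorer overlap at the forming bond. For the reaction energy the forecaster argued that trading a carbon-oxygen single bond and a carbon-carbon double bond for a carbon-carbon single bond and a carbonyl group should leave the step clearly exothermic.

Now a convention: what follows is electronic energy at ωB97M-V/def2-TZVP on geometries from B3LYP-D3(BJ)/def2-SVP in the gas phase wherever nothing else is named, with each barrier counted from the reactant at its lowest located minimum. For this saddle point the calculation finds a barrier in electronic energy above the reactant at its lowest located minimum at ωB97M-V/def2-TZVP//B3LYP-D3(BJ)/def2-SVP in the gas phase that comes to 37.8 kcal/mol. On the height of the climb, the blind forecast of 37.0 kcal/mol for the barrier in electronic energy above the reactant at its lowest located minimum at ωB97M-V/def2-TZVP//B3LYP-D3(BJ)/def2-SVP in the gas phase came out 0.8 kcal/mol too low, which counts as a hit. Between the two sides lies a reaction energy of -16.3 kcal/mol in electronic energy between the separate, relaxed molecules of the two sides at ωB97M-V/def2-TZVP//B3LYP-D3(BJ)/def2-SVP in the gas phase. The blind forecast of -18.0 kcal/mol for the reaction energy in electronic energy between the separate, relaxed molecules of the two sides at ωB97M-V/def2-TZVP//B3LYP-D3(BJ)/def2-SVP in the gas phase came out 1.7 kcal/mol too low, which counts as a hit.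

Next, the kind of energy, one after another. Vibrations come in with a barrier in electronic energy with zero-point energy above the reactant at its lowest located minimum at ωB97M-V/def2-TZVP//B3LYP-D3(BJ)/def2-SVP in the gas phase that comes to 36.1 kcal/mol. The thermal terms lead to a barrier in enthalpy above the reactant at its lowest located minimum at ωB97M-V/def2-TZVP//B3LYP-D3(BJ)/def2-SVP in the gas phase that comes to 35.8 kcal/mol. With the entropy included one has a barrier in free energy (harmonic, 1 atm) above the reactant at its lowest located minimum at ωB97M-V/def2-TZVP//B3LYP-D3(BJ)/def2-SVP in the gas phase that comes to 36.6 kcal/mol. The treatment of low modes after Grimme places each vibration's entropy between that of a harmonic oscillator and that of a free rotor, closer to the rotor the softer the vibration, while zero-point energy and enthalpy stay harmonic. Applied to this step it yields a barrier in free energy (low modes after Grimme, 1 atm) above the reactant at its lowest located minimum at ωB97M-V/def2-TZVP//B3LYP-D3(BJ)/def2-SVP in the gas phase that comes to 36.5 kcal/mol. With the other standard state there is a barrier in free energy (low modes after Grimme, 1 M) above the reactant at its lowest located minimum at ωB97M-V/def2-TZVP//B3LYP-D3(BJ)/def2-SVP in the gas phase that comes to 36.5 kcal/mol.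

Then the level of theory on the same geometries: the barrier in electronic energy above the reactant at its lowest located minimum in the gas phase, always with the saddle point and the minima on both sides as optimised at B3LYP-D3(BJ)/def2-SVP, comes to 32.1 kcal/mol at B3LYP-D3(BJ)/def2-SVP, 38.8 kcal/mol at M06-2X/6-311+G(d,p), 39.5 kcal/mol at M06-2X/def2-TZVP, 37.8 kcal/mol at ωB97X-D/def2-TZVP and 37.8 kcal/mol at ωB97M-V/def2-TZVP. Finally the medium. For acetonitrile, going from the gas phase to the SMD (solvation model based on density) continuum model of acetonitrile at B3LYP-D3(BJ)/def2-SVP, in electronic energy, lowers the barrier, counted from the reactant at its lowest located minimum, by 1.4 kcal/mol. For toluene, going from the gas phase to the SMD (solvation model based on density) continuum model of toluene at B3LYP-D3(BJ)/def2-SVP, in electronic energy, moves the barrier, counted from the reactant at its lowest located minimum, by 0.9 kcal/mol, which counts as about the same.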